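You have this on the board: `FC(CO[C@@](c1c2c(oc(n2)-c2c(c(ccc2)O)NC(c2cc(Cl)ccc2)=O)ccc1)([NH+:3]1CCCC1)[O-:2])(F)F.c1c[c:1]([nH:9]cc1)=[O:6]>>O(CC(F)(F)F)[C@@]([OH:2])(c1c2nc(-c3c(NC(c4cccc(c4)Cl)=O)c(O)ccc3)oc2ccc1)[N:3]1CCCC1.c1cc[n:9][c:1]([OH:6])c1`.

On seeing these structures the forecaster thought that in the gas phase the charge-separated substrate should lie very high in energy. What can you read off the drawing yourself? In the substrate O2 bears a negative charge and N3 a positive one, and both sit on the same carbon. H3 sits on N3. In the pyridone H9 sits on N9, and O6 is the carbonyl oxygen. O2-H9 and H3-O6 form, while N3-H3 and N9-H9 break. In the products O2 carries the former H9, O6 carries the former H3, and neither N3 nor O2 bears a charge.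

What happens here is a proton relay by way of 2-pyridone which converts a zwitterionic tetrahedral adduct into the neutral one.

How high should the barrier be? The forecaster reasoned that the ammonium group would be a strong acid and that collapse to the neutral form should run strongly downhill. It pictured the reacting molecules lying tightly together, with short contacts in place. The forecaster reasoned that both transfers would move light particles between electronegative atoms. It expected the heavy atoms to stay almost in place. It expected free-energy corrections to change this only slightly because the molecules would be organised beforehand. The forecaster concluded that the barrier should be low.

And where should H9 stand? The forecaster judged the alkoxide oxygen O2 to be the most basic site. It thought the pyridone N9-H9 bond fairly acidic because the anion would be delocalised. It expected H9 to sit closer to O2 than to N9 at the saddle.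

Now to the calculation. Behind both geometries and energies stands OrbMol v2 (a neural network potential). Throughout, counting starts at the minimum at the start of the path, in gas-phase free energy (Grimme's treatment of low modes, 1 atm and 298 K); at the start of the path the molecules form a single complex.

How high is the climb? The substrate and the pyridone face a barrier that comes to 1.6 kcal/mol. The blind guess of 3.0 kcal/mol for the barrier lies 1.4 kcal/mol over the calculated value. On the other side of the step stands a reaction energy of -2.1 kcal/mol from start to end of the path, the products lying together as one complex. At this level, and counted from complex to complex, the collapse runs less far downhill than the forecaster expected. The barrier is counted from a single conformer and arrangement of the partners, and a lower one may exist.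

What about H3? On N3 you find N3-H3 measuring 1.05 Å at the path's reactant end and an N3-H3 distance of 1.11 Å at the saddle. On O6 you find H3-O6 of length 1.45 Å in the transition state and an H3-O6 distance of 1.00 Å at the product end of the path.

How far have the bonds changed at the saddle point? Here Wiberg bond orders are those of GFN2-xTB. For H3 you read an N3-H3 bond order of 0.66 in the transition state and an H3-O6 bond order of 0.22. The pyridone's carbon-oxygen bond shows an O6-C1 bond order of 1.38. For H9 you read an N9-H9 bond order of 0.38 and an O2-H9 bond order of 0.49.

Now the lengths around H9, taking N9 next. This bond has N9-H9 at 1.05 Å at the reactant end and an N9-H9 distance of 1.33 Å at the saddle. The forecast of 1.30 Å for N9-H9 is 0.03 Å shorter than the calculated value.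

And on the oxygen side? The product has an O2-H9 length of 1.00 Å at the end of the path, and the saddle point has an O2-H9 distance of 1.17 Å in the transition structure. The forecast of 1.17 Å for O2-H9 is exactly the calculated value. The potential aims to copy ωB97M-V/def2-TZVPD. To match DFT on like steps, the energy of the saddle point was lowered by three tenths of a kcal/mol.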